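Here is the case for today, as drawn: `C1CN(CCN1c1ncccn1)C(/[CH:5]=[CH:9]/C=C/[C@@H](Cc1cc(OC)c(OC)cc1)O)=O.C1[CH:7]=[CH:3][CH:4]=[CH:6]1>>[CH:4]1[C@H:6]2C[C@H:7]([C@@H:5]([C@H:9]2/C=C/[C@@H](Cc2ccc(OC)c(c2)OC)O)C(=O)N2CCN(c3ncccn3)CC2)[CH:3]=1`. Start with the groups on the reacting atoms. On the substrate, C5 carries the amide carbonyl group. Its neighbour C9 carries a second alkene unit, and beyond that stands the carbon with the hydroxyl group. On the cyclopentadiene, C6 and C7 are both bonded to the ring's methylene group, and C4 and C3 form the link between them on the other side of the ring.

What must change between the two sides? Compare the drawings and you find that C9-C6 and C5-C7 are new bonds. C9-C5 falls to a single bond, and so do C6-C4 and C3-C7, while C4-C3 becomes a double bond. The reaction is a Diels-Alder reaction.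

Now put the open questions to yourself. How long are the new bonds at the transition state, and does one stand shorter than the other? How far have the drawn bonds changed there? Which partner hands charge to the other? GFN2-xTB gave the Wiberg bond orders and the charges. The origin of both geometries and energies is a neural network potential, OrbMol v2. The potential approximates ωB97M-V with def2-TZVPD. A small network trained on similar steps at the potential's target DFT level corrected geometries and energies alike.

Take the distances. The transition state has lengths of 2.17 Å for C9-C6 and 2.21 Å for C5-C7. Set those beside C9-C6 measuring 1.56 Å in the path's last minimum and a C5-C7 distance of 1.57 Å at the product end of the path.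

What about the bond orders of the new bonds? The calculation gives C9-C6 with a bond order of 0.33 at the saddle point and C5-C7 with a bond order of 0.33. Now look at the bonds drawn double in the reactants: the same structure has C9-C5 with a bond order of 1.42, C6-C4 with a bond order of 1.44 and C3-C7 with a bond order of 1.45. And the ring bond drawn single in the cyclopentadiene? There you see C4-C3 with a bond order of 1.41.

Which partner gives? The cyclopentadiene has given up electron density at the saddle point, and the substrate has taken up electron density at the saddle point.

How high is the climb, then? Barriers are counted from the separated molecules, as gas-phase electronic energy. For this step you get an activation barrier of 14.1 kcal/mol. A single initial conformer underlies the barrier.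

And where do the two sides stand relative to each other? The calculation gives an energy change of -26.9 kcal/mol between the separate, relaxed molecules of the two sides. The carbonyl group on the alkene lies away from the diene (exo), and the other approach is not told here.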